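Exam question: along what path does `O=[C:8]1[O:1][C@H:3]2[CH:10]=[CH:5][C@:6]1(C(F)(F)F)[CH:4]=[C:11]2CO>>O=[C:8]=[O:1].OC[c:11]1[cH:3][cH:10][cH:5][c:6](C(F)(F)F)[cH:4]1` run, how high is its barrier, and where does its transition state lie?

Start with the groups on the reacting atoms. C6 is a quaternary bridgehead: it carries the trifluoromethyl group and is bonded to the carbonyl carbon C8, to C4 and to C5. C3, the other bridgehead, carries a hydrogen and is bonded to the bridging oxygen O1, to C10 and to C11. C11 is next to C3 and carries the hydroxymethyl group. The double bonds C4-C11 and C5-C10 join the two bridgeheads. Two bonds break, C6-C8 and C3-O1. C8, O1 and the carbonyl oxygen leave as `O=C=O`, and the remaining six-membered carbon ring appears in `OCc1cccc(C(F)(F)F)c1` with both substituents. As drawn, from left to right, this step is a retro-Diels-Alder loss of carbon dioxide from the bicyclic adduct of a 2-pyrone and an alkyne.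

The forecaster reasoned that the new aromatic ring and a very stable small molecule would make the step strongly exothermic. The transition state should therefore be early. The forecaster thought C3-O1 the weaker and more polar of the two bonds. The double bond C4-C11 should delocalize developing positive character at C3, and the oxygen end should gain carboxylate-like stabilization from the carbonyl. The trifluoromethyl group at C6 was expected to resist electron deficiency there and to keep C6-C8 intact for a while. C3-O1 should therefore change before C6-C8. The path should pass through one transition state with no intermediate and run in a single stage. The forecaster reasoned that the bridgehead trifluoromethyl group would stiffen the departing bond and add to the barrier.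

Now the path. What follows is electronic energy at B3LYP-D3(BJ)/def2-SVP in the gas phase wherever nothing else is named, with each barrier counted from the minimum at the reactant end of the path. Bond orders are Wiberg bond orders in the IAO basis. How many stages does the path have? The blind forecast that the path would run in one stage holds: the path has a single stage.

Take the two breaking bonds, C6-C8 and C3-O1. 23% into the stretch of the path in which the bonds change, the electronic energy at B3LYP-D3(BJ)/def2-SVP in the gas phase stands at 12.5 kcal/mol above the minimum at the reactant end of the path; C6-C8 is 1.70 Å long (bond order 0.73), C3-O1 is 1.80 Å long (0.61).

Where does the transition state lie? The transition state comes at 35% of the stretch of the path in which the bonds change. The blind forecast that the transition state would be early holds: judged by how far the bond changes have come, the transition state is early.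

Next, the height of this transition state. The calculation gives a barrier in electronic energy above the minimum at the reactant end of the path at ωB97M-V/def2-TZVP//B3LYP-D3(BJ)/def2-SVP in the gas phase that comes to 19.7 kcal/mol. Beside it stands a barrier in electronic energy above the minimum at the reactant end of the path at B3LYP-D3(BJ)/def2-SVP in the gas phase that comes to 14.7 kcal/mol. The blind forecast of 28.0 kcal/mol for the barrier in electronic energy above the minimum at the reactant end of the path at B3LYP-D3(BJ)/def2-SVP in the gas phase lies 13.3 kcal/mol over the calculated value.

Do the two breaking bonds change together or one after the other? C3-O1 reaches half of its change at 36% of the stretch of the path in which the bonds change; C6-C8 reaches half of its change at 49% of that stretch. The blind forecast that C3-O1 would change before C6-C8 along the path has the numbers leaning in its favor: they put C3-O1 ahead, though not by enough on every measure for a firm call.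

Then look again at C6-C8 and C3-O1. 96% into the stretch of the path in which the bonds change, the electronic energy at B3LYP-D3(BJ)/def2-SVP in the gas phase stands at 23.3 kcal/mol below the minimum at the reactant end of the path; C6-C8 is 2.36 Å long (bond order 0.08), C3-O1 is 2.36 Å long (0.02). The point at 96% of that stretch is not the path's end: its energy stands 32.0 kcal/mol above the minimum at the product end of the path. The step as a whole has a reaction energy in electronic energy between the minima at the two ends of the path at B3LYP-D3(BJ)/def2-SVP in the gas phase that comes to -55.3 kcal/mol.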